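Can you walk me through how these two molecules turn into a ring of five atoms?

Gladly. Start at the reactant end of the path, with the reaction as drawn: `C/[N+:8]([CH2-:1])=[CH:9]\c1ccc([N+](=O)[O-])cc1.C[C:3]#[C:4]Br>>C[N:8]1[CH2:1][C:3](C)=[C:4](Br)[C@H:9]1c1ccc([N+](=O)[O-])cc1`. The step drawn here, read from left to right, is a 1,3-dipolar cycloaddition of an azomethine ylide to an alkyne.

Take the left partner, `[CH2-:1]/[N+:8](C)=[CH:9]/c1ccc([N+](=O)[O-])cc1`, atom by atom. N8 bears a methyl group and a formal positive charge. It is bonded to C1, a methylene carbon with a formal negative charge, and by a double bond to C9. C9 carries one hydrogen and a benzene ring with a nitro group in the para position. The right partner, `C[C:3]#[C:4]Br`, is a short chain around a triple bond between C3 and C4: C3 bears a methyl group, and C4 bears the bromine.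

Now read the right side of the arrow. C9 is joined to C4 and C1 is joined to C3, so two bonds form, C9-C4 and C1-C3, and the chain of C1, N8 and C9 closes with C4 and C3 into the ring. C9-N8 drops to a single bond, and the triple bond C4-C3 becomes the double bond of the ring. In the product, `C[C:3]1=[C:4](Br)[C@@H:9](c2ccc([N+](=O)[O-])cc2)[N:8](C)[CH2:1]1`, N8 and C1 carry no formal charge, C3 still has its methyl group, C4 still has its bromine, and C9 is a stereocentre with its hydrogen and its benzene ring.

Two conventions come next. Energies are given in electronic energy at B3LYP-D3(BJ)/def2-SVP in the gas phase and a barrier is counted from the complex of the two partners, unless something else is named. Also, by bond order is meant the Wiberg bond order in the IAO basis. The path runs in one stage.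

Where on this path does the transition state lie? 26% of the stretch of the path in which the bonds change lies before the transition state. And how is that position to be read? Early or late is judged here by the bond orders: on average the two forming bonds have come 18% of their way at the transition state (early under 40%, late over 60%), which makes it early; the place on the way, in per cent of the stretch, is a second measure.

The atoms to watch now are C9 and C4 on one side, C1 and C3 on the other. 25% of the way along the stretch of the path in which the bonds change, the electronic energy at B3LYP-D3(BJ)/def2-SVP in the gas phase lies 6.6 kcal/mol above the complex of the two partners; C9-C4 measures 2.58 Å (bond order 0.15), C1-C3 measures 2.48 Å (0.19).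

What does the climb to the transition state cost? The calculation finds a barrier of 6.6 kcal/mol at B3LYP-D3(BJ)/def2-SVP in the gas phase, in electronic energy, above the complex of the two partners. Beside it stands a barrier of 7.1 kcal/mol at ωB97M-V/def2-TZVP//B3LYP-D3(BJ)/def2-SVP in the gas phase, in electronic energy, above the complex of the two partners.

Turn once more to the atoms C9, C4, C1 and C3, now beyond the transition state. 97% of the way along the stretch of the path in which the bonds change, the electronic energy at B3LYP-D3(BJ)/def2-SVP in the gas phase lies 55.3 kcal/mol below the complex of the two partners; C9-C4 measures 1.62 Å (bond order 0.92), C1-C3 measures 1.55 Å (0.96).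

The point at 97% of that stretch is not the path's end: its energy stands 21.6 kcal/mol above the minimum at the product end of the path. The step has a -76.9 kcal/mol reaction energy at B3LYP-D3(BJ)/def2-SVP in the gas phase, in electronic energy, between the minima at the two ends of the path.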